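Bonds to make and break, straight off the drawing: `C/[N:7]=[N+:1](\C)[N-:8]C(=O)C(F)(F)F.C[CH:5]=[CH2:9]>>C[N:7]1[N:1](C)[N:8](C(=O)C(F)(F)F)[C@@H:5](C)[CH2:9]1`.

The step drawn here, read from left to right, is a 1,3-dipolar cycloaddition of an azimine to an alkene.

Two bonds form, N7-C9 and N8-C5. N7-N1 drops to a single bond, and C9-C5 drops to a single bond. Note for later: neither of those two pairs of atoms comes apart, and each stays joined on the right.

Left side, two molecules. The azimine `C/[N:7]=[N+:1](\C)[N-:8]C(=O)C(F)(F)F` is an open chain of three nitrogens, with N7 at one end, N1 in the middle and N8 at the other end. N1 carries the formal plus charge and N8 the formal minus charge. N7 bears a methyl group. N8 bears the trifluoroacetyl group, attached through its carbonyl carbon. The alkene `[CH2:9]=[CH:5]C` is propene: C5 is the carbon with the methyl group, and C9 is the methylene end.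

Pairing to keep straight: the methyl-bearing nitrogen N7 goes to the methylene end C9, and the acylated nitrogen N8 goes to the methyl-bearing carbon C5.

Right side, one molecule. The product `C[C@H:5]1[CH2:9][N:7](C)[N:1](C)[N:8]1C(=O)C(F)(F)F` is neutral, with no formal charges, and has a five-membered ring of three nitrogens and two carbons. C5 is a stereocentre there, drawn with one configuration.

The two reaction energies told here are taken between the separate, relaxed molecules of the two sides, as the product side's energy less the reactant side's; throughout this class two molecules become one; energies, geometries and harmonic frequencies alike come from B3LYP-D3(BJ)/def2-SVP, gas phase; 298.15 K, every species an ideal gas at 1 atm.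

For this step the calculation gives a reaction energy of -49.9 kcal/mol in electronic energy and of -30.0 kcal/mol in free energy: its correction is +19.9 kcal/mol.

Two molecules end as one, so free motion has turned into vibration: the entropy term alone comes to +16.3 kcal/mol; zero-point energy and thermal enthalpy make up the other +3.6 kcal/mol of the correction.

Leaving the class aside and counting all 22,021 computed steps in which two molecules become one, none larger than 28 non-hydrogen atoms, around a median of +18.1 kcal/mol, four in five of the corrections lie from +16.1 kcal/mol to +19.7 kcal/mol; without a class to go by, the estimate is the electronic reaction energy plus 18.1 kcal/mol, give or take 2.0 kcal/mol. That margin comes from the classes counted, most of them cycloadditions, and does not hold for every class: many steps that join two molecules add only about 15 kcal/mol.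

Within the class, over 232 counted steps, the correction has its median at +19.0 kcal/mol; +17.4 kcal/mol to +19.8 kcal/mol holds four of five; the step told here stands over that range.

To estimate the reaction energy in free energy of a further step of this class, add 19.0 kcal/mol to its electronic reaction energy and allow 1.6 kcal/mol, as far as that range reaches from the median; the margins told here describe the correction's spread, not the reaction energy's accuracy.

Worked on this step, the rule by the count of molecules gives -31.8 kcal/mol; computed: -30.0 kcal/mol; 1.8 kcal/mol apart, inside the count's margin of 2.0 kcal/mol.

The class's rule on this step: -49.9 kcal/mol plus 19.0 kcal/mol gives -30.9 kcal/mol, 0.9 kcal/mol from the computed -30.0 kcal/mol, inside the class's margin of 1.6 kcal/mol; of the two the class's rule lands nearer; a step beyond the end of the class's range that lies nearer the median can still lie inside the class's margin, which is that range's longer side.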